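`CO[C:2]1=[C:9](O[Si](C)(C)C)[CH2:6][C:5](=O)[O:1][CH2:8]1>>CO[C:2]([C:9](O[Si](C)(C)C)=[CH2:6])=[CH2:8].O=[C:5]=[O:1]`

`CO[C:2]1=[C:9](c2ccccn2)[CH2:6][C:5](=O)[O:1][CH2:8]1>>CO[C:2]([C:9](c1ccccn1)=[CH2:6])=[CH2:8].O=[C:5]=[O:1]`

The two reactions shown share their class: either one, taken from left to right as drawn, is a retro-hetero-Diels-Alder loss of carbon dioxide from a 3,6-dihydro-2-pyranone to a diene.

The trimethylsiloxy member and the 2-pyridyl member share one ring skeleton: each left-hand side is built on a six-membered ring holding one ring oxygen atom and a cyclic ester group. In that ring, C2 carries a methoxy group and is double-bonded to C9; C9 is joined to the methylene carbon C6, C6 to the carbonyl carbon C5, C5 to the ring oxygen O1, O1 to the methylene carbon C8, and C8 back to C2. Each right-hand side holds two separate molecules: carbon dioxide, made up of C5, O1 and the carbonyl oxygen, and an open-chain diene with the carbon chain C8, C2, C9, C6. Two bonds of the ring are gone: C6-C5 breaks and C8-O1 breaks. C6-C9 rises to a double bond, C2-C8 rises to a double bond, and O1-C5 rises to a double bond, while C9-C2 drops to a single bond. The one group that is changed stands on C9: in the trimethylsiloxy member it is the trimethylsiloxy group, bound through its oxygen atom, and in the 2-pyridyl member it is the 2-pyridyl group, bound through the ring carbon next to the ring nitrogen. On both sides it sits directly on an atom whose bonds change: on the ring carbon C9 on the left, and on the same carbon as an inner atom of the diene on the right.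

One definition serves both members: right-hand side less left-hand side, taken between the separate, relaxed molecules of the two sides; at neither level is a structure relaxed again: reactants and products stand as optimised at B3LYP-D3(BJ)/def2-SVP; a difference of 1.0 kcal/mol or less is too close to call; above that, the lower reaction energy is the more negative or less positive one; the four reaction energies are electronic energies, computed for the gas phase. At M06-2X/def2-TZVP the trimethylsiloxy member shows a reaction energy of -4.3 kcal/mol, the 2-pyridyl member one of -1.4 kcal/mol; the two differ by 2.9 kcal/mol, with the trimethylsiloxy member the lower. The reaction energies at ωB97M-V/def2-TZVP are -3.7 kcal/mol (the trimethylsiloxy member) and -1.3 kcal/mol (the 2-pyridyl member); the two differ by 2.4 kcal/mol, with the trimethylsiloxy member the lower. The difference, the 2-pyridyl member's reaction energy less the trimethylsiloxy member's, is what a formal exchange would cost or give: the 2-pyridyl member's reaction forwards together with the trimethylsiloxy member's backwards. The step from M06-2X/def2-TZVP to ωB97M-V/def2-TZVP changes the reaction energy of the trimethylsiloxy member by +0.6 kcal/mol and that of the 2-pyridyl member by +0.1 kcal/mol; the difference between the two changes by 0.5 kcal/mol, from +2.9 kcal/mol to +2.4 kcal/mol. The count for this class covers 387 pairs built from 306 reactions: the median shift of a reaction energy is 0.3 kcal/mol in size, the median change of a difference 0.3 kcal/mol; eight in ten differences change by 0.6 kcal/mol or less; a lower member is named at M06-2X/def2-TZVP in 272 pairs; at ωB97M-V/def2-TZVP that member stays lower in 255, gives way in none, and the call is too close in 17; that count includes this pair. For one more pair from the class, carry the difference at M06-2X/def2-TZVP over unchanged; eight times out of ten the difference at ωB97M-V/def2-TZVP lies within 0.6 kcal/mol of that; the ranking is kept in 255 of 272 ranked pairs; for a single reaction energy the median shift, 0.3 kcal/mol, is not above the 0.3 kcal/mol by which a difference changes; whether either level is right in itself, these counts do not say. Carried over unchanged, this pair's difference would be off by 0.5 kcal/mol, within the 0.6 kcal/mol allowed; at M06-2X/def2-TZVP as at ωB97M-V/def2-TZVP, the lower reaction energy belongs to the trimethylsiloxy member.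

How often such an estimate holds was counted on some computed cases of the class; for further cases it may hold less often.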